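In `FC(F)[CH2:3][OH:1].C1CC1[CH:8]=[O:9]>>FC(F)[CH:3]=[O:1].C1CC1[CH2:8][OH:9]`, the carbon C3 of the alcohol carries a difluoromethyl group, and the carbon C8 of the aldehyde carries a cyclopropyl group. The step drawn here, read from left to right, is an uncatalysed transfer of two hydrogens from an alcohol to a carbonyl group. The alcohol `[OH:1][CH2:3]C(F)F` is a two-carbon chain: C3 holds the oxygen O1, the hydrogen H3 and a second hydrogen, and O1 holds the hydrogen H1. The aldehyde `[O:9]=[CH:8]C1CC1` has C8 double-bonded to O9, and C8 holds one hydrogen besides its ring. H3 leaves C3 and passes to C8: H3-C3 breaks and the new bond H3-C8 forms. H1 leaves O1 and passes to O9: O1-H1 breaks and the new bond H1-O9 forms. C3-O1 rises to a double bond, and C8-O9 drops to a single bond. On the right stand the aldehyde `[O:1]=[CH:3]C(F)F`, in which C3 carries one hydrogen, and the alcohol `[OH:9][CH2:8]C1CC1`, in which C8 carries two hydrogens and O9 carries the former H1. A solvent model enters by single points alone, on the geometries optimised in the gas phase; the level is B3LYP-D3(BJ)/def2-SVP throughout, and the kind of energy is electronic; the zero of every barrier is the separated molecules. This step's barrier stands at 28.4 kcal/mol in a conductor-like polarizable continuum model of acetonitrile and at 27.2 kcal/mol in the SMD (solvation model based on density) continuum model of acetonitrile: the change of model shifts the barrier by -1.2 kcal/mol. With 249 steps of this class counted, the median shift of the barrier is -0.8 kcal/mol; eight of ten lie between -1.0 kcal/mol and -0.5 kcal/mol; this step, itself counted, lies below that span. Should a further step of the class come up, the barrier in the SMD model of acetonitrile is estimated as the one in the conductor-like model of acetonitrile less 0.8 kcal/mol, plus or minus 0.3 kcal/mol (so far does the span reach from its median); the margin takes up the spread of the shift: how near a continuum model comes to a real solvent is another matter. Taking this step as the case, 28.4 kcal/mol less 0.8 kcal/mol is 27.6 kcal/mol, while the SMD model of acetonitrile gives 27.2 kcal/mol; the two lie 0.4 kcal/mol apart, outside the margin; had nothing been taken off, 1.2 kcal/mol would lie between the two. On the same geometries the more reliable ωB97M-V/def2-TZVP puts this step's gas-phase barrier 8.4 kcal/mol higher than B3LYP-D3(BJ)/def2-SVP does.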